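`C/[CH:8]=[O+:7]\[CH2-:1].C[C:4]#[C:6]Br`

Two bonds have to be made in this step: C8-C6 forms and C1-C4 forms. No bond of the starting molecules is broken as drawn. The reaction is `C/[CH:8]=[O+:7]\[CH2-:1].C[C:4]#[C:6]Br>>C[C@H:8]1[O:7][CH2:1][C:4](C)=[C:6]1Br`. One partner, `C/[CH:8]=[O+:7]\[CH2-:1]`, carries a formal negative charge on the methylene carbon C1 and a formal positive charge on O7, which lies between C1 and C8; C8 bears a methyl group and a hydrogen. The other partner, `C[C:4]#[C:6]Br`, is an alkyne with a methyl group on C4 and a bromine atom on C6. In the product `C[C@H:8]1[O:7][CH2:1][C:4](C)=[C:6]1Br` the atoms C1, O7, C8, C6 and C4 make up a ring of five members. C8-O7 drops to a single bond, and C6-C4, the triple bond of the alkyne, remains in the ring as a double bond. The formal charges on C1 and O7 are gone in the product.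

Structures of this kind say which atoms join, and they leave the energetic side open. How high does the saddle point lie when it is counted against the two molecules held apart? How does the answer depend on the level at which the energy is evaluated on one and the same set of geometries? What does a surrounding medium do to it?

A convention is needed before any value is quoted: unless something else is named, an energy here is an electronic energy at ωB97M-V/def2-TZVP on geometries from B3LYP-D3(BJ)/def2-SVP in the gas phase, and a barrier is counted from the separated molecules. Under that convention the calculation finds a -0.7 kcal/mol barrier in electronic energy above the separated molecules at ωB97M-V/def2-TZVP//B3LYP-D3(BJ)/def2-SVP in the gas phase.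

The same saddle point can be re-evaluated with other functionals and basis sets, and a single geometry then carries five values: keeping the structures of the saddle point and of the minima on both sides as B3LYP-D3(BJ)/def2-SVP gave them, the barrier in electronic energy above the separated molecules in the gas phase is -1.8 kcal/mol at B3LYP-D3(BJ)/def2-SVP, -3.4 kcal/mol at B3LYP-D3(BJ)/6-31G(d), -0.3 kcal/mol at B3LYP-D3(BJ)/def2-TZVP, -0.4 kcal/mol at ωB97X-D/def2-SVP and -0.7 kcal/mol at ωB97M-V/def2-TZVP. Each of these can also be read as a displacement from the level that supplied the geometries. Within one functional, two changes of basis set are available. For one of them, going from B3LYP-D3(BJ)/def2-SVP to B3LYP-D3(BJ)/6-31G(d)//B3LYP-D3(BJ)/def2-SVP, in electronic energy in the gas phase, lowers the barrier, counted from the separated molecules, by 1.6 kcal/mol. For the other, going from B3LYP-D3(BJ)/def2-SVP to B3LYP-D3(BJ)/def2-TZVP//B3LYP-D3(BJ)/def2-SVP, in electronic energy in the gas phase, raises the barrier, counted from the separated molecules, by 1.5 kcal/mol. With the basis set kept and the functional exchanged, going from B3LYP-D3(BJ)/def2-SVP to ωB97X-D/def2-SVP//B3LYP-D3(BJ)/def2-SVP, in electronic energy in the gas phase, raises the barrier, counted from the separated molecules, by 1.4 kcal/mol.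

The medium is treated last, in two descriptions for each of two solvents. For the one solvent, going from the gas phase to a conductor-like polarizable continuum model of toluene at B3LYP-D3(BJ)/def2-SVP, in electronic energy, moves the barrier, counted from the separated molecules, by 0.4 kcal/mol, which counts as about the same. In the second description, going from the gas phase to the SMD (solvation model based on density) continuum model of toluene at B3LYP-D3(BJ)/def2-SVP, in electronic energy, moves the barrier, counted from the separated molecules, by 0.6 kcal/mol, which counts as about the same. Turning to the other solvent, going from the gas phase to a conductor-like polarizable continuum model of acetonitrile at B3LYP-D3(BJ)/def2-SVP, in electronic energy, moves the barrier, counted from the separated molecules, by 0.8 kcal/mol, which counts as about the same. Finally, going from the gas phase to the SMD (solvation model based on density) continuum model of acetonitrile at B3LYP-D3(BJ)/def2-SVP, in electronic energy, moves the barrier, counted from the separated molecules, by 0.5 kcal/mol, which counts as about the same.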